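How far does the barrier of this step depend on the way it is computed, and what do I allow for on the next step of its kind? Look at the drawing, with the groups at the reacting atoms in view: `C[CH:3](C)[N@H+:5](N)/C=[C-:9]/N>>C[CH:3](C)/[C:9](N)=C\[NH:5]N`. This step is classed by the bonds that change in it: a carbon-carbon bond forms and a carbon-nitrogen bond breaks; the other members are steps that start from one molecule, taken from a public data set and computed anew, that share this pattern. The sorting looks at the changing bonds and at which of them share an atom, at nothing beyond in the molecule; the members hold up to 10 non-hydrogen atoms. The reactant is one neutral molecule that carries two formal charges. N5 bears the plus charge and four groups: a hydrogen, an amino group, the isopropyl group through C3, and a vinyl carbon. C3 is the isopropyl carbon that bears two methyl groups and one hydrogen. The vinyl carbon bears one hydrogen and stands in a double bond to C9. C9 bears the minus charge and an amino group. Two bonds change in the step: C3-N5 breaks, and C3-C9 forms, which carries the isopropyl group from nitrogen to carbon. In the product, C9 bears the isopropyl group beside its amino group, and N5 is a neutral nitrogen bearing a hydrogen, an amino group and the vinyl carbon. Neither atom bears a formal charge there. Geometries from B3LYP-D3(BJ)/def2-SVP; on them electronic energies in the gas phase, barriers from the minimum at the reactant end of the path. This step's barrier reads 38.6 kcal/mol at B3LYP/def2-SVP and 38.9 kcal/mol at B3LYP-D3(BJ)/def2-SVP, a move by +0.3 kcal/mol. Over 155 steps of the class, computed alike, that change has a median of +0.3 kcal/mol; its middle eight tenths run from -0.3 kcal/mol to +0.8 kcal/mol: this step lies inside that span. A small median move, +0.3 kcal/mol: the allowance is what to mind; the barrier at B3LYP-D3(BJ)/def2-SVP of a next step computed alike is estimated by its barrier at B3LYP/def2-SVP with the class's median added, give or take 0.6 kcal/mol: in the class itself that held for eight of ten or more of the steps. Left as it stands, this step's 38.6 kcal/mol at B3LYP/def2-SVP lies 0.3 kcal/mol from its barrier at B3LYP-D3(BJ)/def2-SVP; the class's median added gives a sum of 38.9 kcal/mol, 0.0 kcal/mol away: within the allowance. This step is one of the 155 steps counted.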